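The hydrogen member: `C[C:5]1(C)[CH:9]=[CH:1][CH:6]=[CH:4][S:2]1>>C[C:5](C)=[CH:9]/[CH:1]=[CH:6]\[CH:4]=[S:2]`. The propanoyl member: `CCC(=O)[C:9]1=[CH:1][CH:6]=[CH:4][S:2][C:5]1(C)C>>CCC(=O)[C:9](/[CH:1]=[CH:6]\[CH:4]=[S:2])=[C:5](C)C`. Read from left to right, both reactions drawn here are of one class: each is a six-electron ring opening of a 2H-thiopyran, in which the bond from sulfur to the saturated ring carbon breaks, to an open-chain thiocarbonyl compound with a cis middle double bond.

Same in both: the ring skeleton and every bond change. Both reactants are six-membered rings of five carbons and one sulfur. Going round the ring, S2 is bonded to C5, which carries two methyl groups; C5 is bonded to C9; C9 is double bonded to C1; C1 is bonded to C6; C6 is double bonded to C4; and C4 is bonded back to S2. The S2-C5 bond breaks and the ring opens; no bond forms. S2-C4 rises to a double bond, C5-C9 rises to a double bond, and C1-C6 rises to a double bond. C9-C1 drops to a single bond, and C6-C4 drops to a single bond.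

The one group that is changed stands on C9: a hydrogen in the hydrogen member, a propanoyl group in the propanoyl member, attached through its carbonyl carbon. C9 is next to C5, the carbon that loses its bond to sulfur, and C9 is itself an atom of C5-C9 and C9-C1.

The products are open chains. S2 sits at one end, double bonded to C4; C5 with its two methyl groups sits at the other, double bonded to C9. Each member's group stays on C9.

One set of geometries, from B3LYP-D3(BJ)/def2-SVP, serves both kinds of energy, and the harmonic frequencies come from there too; the two barriers have one kind of zero: the reactant at its lowest located minimum; no lower barrier is named where the two lie within 1.0 kcal/mol; the level and the medium stay the same throughout: B3LYP-D3(BJ)/def2-SVP, in the gas phase; 298.15 K and 1 atm, ideal gas, are the conditions of the free energies. In electronic energy the calculation gives 22.6 kcal/mol for the hydrogen member and 24.3 kcal/mol for the propanoyl member; the gap is 1.7 kcal/mol, and the lower barrier is the hydrogen member's. For the hydrogen member the barrier in free energy is 21.0 kcal/mol, for the propanoyl member it is 22.8 kcal/mol; the hydrogen member's is the lower by 1.8 kcal/mol. Between electronic energy and free energy the two barriers move by -1.6 kcal/mol (the hydrogen member) and -1.5 kcal/mol (the propanoyl member); the gap between the two, counted as the propanoyl member's barrier less the hydrogen member's, changes from +1.7 kcal/mol to +1.8 kcal/mol, by 0.1 kcal/mol. For the 263 pairs counted in this class, which 242 reactions make up, by size, the median move is 1.6 kcal/mol for a barrier and 0.2 kcal/mol for a gap, and eight gaps of ten move by 0.7 kcal/mol or less; counted over the 160 pairs whose gap is called in electronic energy: the same order in free energy in 150, the other order in none, too close to call in 10; this pair is one of those counted. For a further pair of this class, the gap in free energy is estimated as the gap in electronic energy, plus or minus 0.7 kcal/mol in eight cases of ten; the barriers themselves move at least twice as far: 1.6 kcal/mol in the median against 0.2 kcal/mol; the 0.7 kcal/mol comes from the spread of the gaps' moves and holds nothing of the error of the harmonic treatment. For this pair the gap's move is 0.1 kcal/mol: within the 0.7 kcal/mol of eight in ten; the hydrogen member has the lower barrier in electronic energy and in free energy alike: the order holds.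

How often such an estimate holds was counted on some computed cases of the class; for further cases it may hold less often.

Outside that comparison, on the same geometries, the more reliable ωB97M-V/def2-TZVP gives electronic barriers of 30.9 kcal/mol for the hydrogen member and 31.1 kcal/mol for the propanoyl member. By those values the two barriers are too close to rank. In free energy, by the same corrections as above, they become 29.3 kcal/mol for the hydrogen member and 29.6 kcal/mol for the propanoyl member, so there the two barriers are too close to rank.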